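What the forecaster had in this case was the drawing: the structures at both ends of the step, the bonds that change and the question asked. It had no energy, no distance and no bond order from the calculation. The step as drawn is `O=C/[C:3](=[CH:6]\CCCC[CH:7]=[CH2:1])[CH:5]=[CH2:9]>>O=C[C:3]1=[CH:5][CH2:9][CH2:1][C@H:7]2CCCC[C@H:6]21`. The step drawn here, read from left to right, is an intramolecular Diels-Alder reaction.

The drawing can be read as follows. The open-chain reactant holds a conjugated diene running through C6, C3, C5 and C9, with an aldehyde group on the inner carbon C3. A saturated chain of four methylene groups links C6 to C7, and C7 and C1 make up a terminal alkene. Two bonds form, C6-C7 and C9-C1. In the product, C3-C5 rises to a double bond, while C6-C3, C5-C9 and C7-C1 each drop to a single bond. Two six-membered rings result, sharing C6-C7. The transition state in question is the cis one.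

The forecaster reasoned that an unactivated alkene and an aldehyde group on an inner diene carbon would give limited electronic help. It argued that the tether should offset part of that by keeping the reacting units close. The forecaster concluded that the barrier would reflect both effects. The two forming bonds were expected to be unequal. The forecaster reasoned that the tether would force C6 and C7 together and that C6 would be the more electron-poor end, so C6-C7 should be the shorter bond. The distal bond C9-C1 should be the longer one. The forecaster assumed that both bonds would still be stretched relative to a full single bond. It concluded that the transition state should sit roughly midway along the path.

Turning from the drawing to the calculation, the energies follow one convention: unless something else is named, an energy here is an electronic energy with zero-point energy at ωB97M-V/def2-TZVP on geometries from B3LYP-D3(BJ)/def2-SVP in the gas phase and a barrier is counted from the minimum at the reactant end of the path. For the climb from the open-chain reactant to the saddle point, the calculation arrives at a barrier that comes to 25.3 kcal/mol in electronic energy with zero-point energy above the minimum at the reactant end of the path at ωB97M-V/def2-TZVP//B3LYP-D3(BJ)/def2-SVP in the gas phase. The blind forecast of 27.5 kcal/mol for the barrier in electronic energy with zero-point energy above the minimum at the reactant end of the path at ωB97M-V/def2-TZVP//B3LYP-D3(BJ)/def2-SVP in the gas phase was 2.2 kcal/mol too high. The step as a whole carries a -42.4 kcal/mol reaction energy in electronic energy with zero-point energy between the minima at the two ends of the path at ωB97M-V/def2-TZVP//B3LYP-D3(BJ)/def2-SVP in the gas phase.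

The geometry of the saddle point comes next. The optimised structure has a C6-C7 distance of 2.32 Å at the transition state. The forecast of 2.15 Å for C6-C7 was 0.17 Å too short. The other forming bond stands at a C9-C1 distance of 2.23 Å. The forecast of 2.40 Å for C9-C1 was 0.17 Å too long. Side by side, C9-C1 at the transition state, 2.23 Å, is shorter than C6-C7, 2.32 Å. For comparison, the bicyclic product has a C6-C7 distance of 1.55 Å at the product end of the path and a C9-C1 distance of 1.53 Å.

The next question is how far the bonding has come. For this question, charges are IAO charges and bond orders are Wiberg bond orders in the IAO basis, at B3LYP-D3(BJ)/def2-SVP. The new bonds appear with a C6-C7 bond order of 0.33 at the transition state and a C9-C1 bond order of 0.36. Within the original framework, the computed structure has a C3-C5 bond order of 1.29 and a C6-C3 bond order of 1.42. Beside these stand a C5-C9 bond order of 1.54 and a C7-C1 bond order of 1.54. On the progress of each new bond, C6-C7 has made 34% of its change in bond order, and C9-C1 has made 36% of its change in bond order. Set against each other, C9-C1 and C6-C7 are about equally far along at the transition state. As for the course of the step, along the path the bonds change in one stage.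

That leaves the place of the saddle point on the path. On average the two forming bonds stand at 35% of their change in bond order at the transition state. The blind forecast that the transition state would be central does not hold: this is an early transition state.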